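Which bonds have to be made and broken in `CC[N+:6](=[CH2:3])[O-:7].FC(F)(F)[C:8]#[CH:1]>>CC[N:6]1[CH2:3][CH:1]=[C:8](C(F)(F)F)[O:7]1`?

As drawn, from left to right, this step is a 1,3-dipolar cycloaddition of a nitrone to an alkyne.

Two bonds have to be made, C3-C1 and O7-C8, and on the drawn structures none has to break outright. To see where they come from, let us take the molecules one at a time. The nitrone `[CH2:3]=[N+:6]([O-:7])CC` offers a chain of three atoms: C3, N6 and O7. C3 is a methylene end with two hydrogens, double-bonded to N6. N6 carries the formal positive charge and an ethyl group. O7 is a terminal oxygen and carries the formal negative charge. The alkyne `[CH:1]#[C:8]C(F)(F)F` has its triple bond between C1 and C8. C1 is the terminal carbon and bears one hydrogen, and C8 bears the trifluoromethyl group.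

Now join the two ends of the chain to the two alkyne carbons as the labels say. The new C3-C1 bond links the methylene end to the carbon with the hydrogen, and the new O7-C8 bond links the oxygen to the carbon with the trifluoromethyl group. In the same step C3-N6 drops to a single bond and C1-C8 drops to a double bond, and the atoms of both stay joined. What is new in the product `CC[N:6]1[CH2:3][CH:1]=[C:8](C(F)(F)F)[O:7]1` is a five-membered ring of N6, C3, C1, C8 and O7, with no formal charge on N6 or O7 and a ring double bond that carries the hydrogen on C1 and the trifluoromethyl group on C8.

Geometries from B3LYP-D3(BJ)/def2-SVP; on them electronic energies in the gas phase, barriers from the separated molecules.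

From M06-2X/def2-TZVP to ωB97M-V/def2-TZVP this step's barrier goes from 9.2 kcal/mol to 8.6 kcal/mol: by -0.6 kcal/mol.

The 194 steps of its class computed alike show -1.2 kcal/mol in the median for that change, eight of ten between -1.9 kcal/mol and -0.8 kcal/mol: this step lies over the upper end of that span.

Add the class's median to a barrier at M06-2X/def2-TZVP: in eight of ten or more of these steps the sum lay within 0.7 kcal/mol of the barrier at ωB97M-V/def2-TZVP; on a next step of the class allow for as much.

Tried on this step: 8.0 kcal/mol expected, 8.6 kcal/mol found at ωB97M-V/def2-TZVP: off by 0.6 kcal/mol, inside the allowance.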